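Student: What has to happen when this substrate meets bromomethane?

Tutor: Let us aim at one question: at the saddle point, how long are the bond being made and the bond being broken? Here is the drawing: `c1(nc(N)cc(C)c1)C#CC[N:2]1CCN(C)CC1.[CH3:7][Br:1]>>c1(C#CC[N+:2]2(CCN(C)CC2)[CH3:7])cc(C)cc(n1)N.[Br-:1]`. The change drawn is a displacement of halide from an alkyl halide by a tertiary amine.

Now read the structures slowly. On the left, N2 belongs to a six-membered ring that holds two nitrogens. N2 carries two ring carbons and a methylene group, and that methylene group joins it to the alkyne. Beyond the alkyne lies a pyridine ring bearing a methyl group and an amino group. In the other molecule, C7 carries three hydrogens and Br1. On the right, N2 carries four carbons and a formal positive charge, and Br1 stands alone as bromide with a formal negative charge. The other nitrogens of the substrate look the same on both sides. Two bonds change in the same step: N2-C7 forms and C7-Br1 breaks.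

That leaves several questions. How do the three reacting atoms line up at the saddle point? How long are the two bonds there? How much of each bond is present? Which partner gives electrons? How high is the barrier?

Take the line of atoms: the computed structure has N2-C7-Br1 at 178° in the transition state. The same structure has lengths of 1.96 Å for N2-C7 and 2.47 Å for C7-Br1 in the transition structure. For comparison, the two sides of the drawing carry a C7-Br1 distance of 1.94 Å in the path's first minimum and an N2-C7 distance of 1.50 Å in the path's last minimum.

Now a note on the next numbers: GFN2-xTB supplied the Wiberg bond orders and the charges. How much of each bond is present? The computation shows N2-C7 with a bond order of 0.38 in the transition structure and C7-Br1 with a bond order of 0.56.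

And the electrons? The substrate has given up charge at the transition state, and the bromomethane has taken up charge at the saddle point.

That leaves the height. Energies and coordinates were produced by OrbMol v2 (a neural network potential). Energies are gas-phase electronic energy, counted from the two partners' complex, if nothing else is said. In the calculation, the step has a barrier of 23.7 kcal/mol. The barrier belongs to one initial conformer. The potential was fitted to ωB97M-V with def2-TZVPD.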